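Which bonds change, and between which labelled atoms, in `CCC(=O)[C@H:6]1[C:5](=O)[O:2][C:3]1=C(C)C>>CCC(=O)[CH:6]=[C:5]=O.CC(C)=[C:3]=[O:2]`?

C6 carries a propanoyl group and one hydrogen, and it is a stereocentre as drawn; its ring neighbour C3 carries an exocyclic double bond to a carbon with two methyl groups.

As drawn, from left to right, this step is a [2+2] cycloreversion of a 4-alkylidene beta-lactone to two ketenes.

The reactant `CCC(=O)[C@H:6]1[C:5](=O)[O:2][C:3]1=C(C)C` contains a four-membered ring of three carbons and one oxygen: C6, C5, O2 and C3. C5 is the lactone carbonyl carbon: it bears an exocyclic oxygen and is bonded to O2 on one side and to C6 on the other. O2 is the ring oxygen, and its second neighbour is C3, so C5 and C3 are linked through O2 and also through C6. The propanoyl group stands outside the ring, and its ketone carbonyl and ethyl group are drawn unchanged on both sides of the arrow. The double bond from C3 to the carbon with the two methyl groups is also drawn on both sides.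

Two ring bonds, opposite each other, are the ones that break: C6-C3 breaks and C5-O2 breaks. No new bond forms between atoms that were apart in the reactant. C6-C5 rises to a double bond, and O2-C3 rises to a double bond.

The ring is gone in the products. In `CCC(=O)[CH:6]=[C:5]=O`, C6 bears the propanoyl group, the hydrogen and a double bond to C5, and it is no longer a stereocentre. In `CC(C)=[C:3]=[O:2]`, C3 bears two double bonds, one to the carbon with the two methyl groups and one to O2, now a terminal oxygen.

In this class one molecule passes through the saddle point; level, geometries and harmonic frequencies: B3LYP-D3(BJ)/def2-SVP, gas phase; both barriers count from the reactant at its lowest located minimum.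

The energy that vibrations keep at absolute zero, the zero-point energy, differs between starting point and saddle point: that difference is added.

48.9 kcal/mol in electronic energy, 45.7 kcal/mol with zero-point energy: a correction of -3.2 kcal/mol.

Four in five of 55 counted reactions of the class show a correction from -3.1 kcal/mol to -2.6 kcal/mol, median -2.8 kcal/mol.

Among these reactions a correction of -2.8 kcal/mol brought the electronic barrier to the one with zero-point energy, within a margin of 0.3 kcal/mol, in at least four cases in five.

For this reaction the median correction gives 46.1 kcal/mol, the computed barrier 45.7 kcal/mol: a gap of 0.4 kcal/mol, outside the margin.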